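What does it take to close a ring from the two molecules of this step?

The step as drawn is `FC(F)(F)[C:8]#[N+:6][S-:2].COC[C:1]#[N:3]>>COC[c:1]1[s:2][n:6][c:8](C(F)(F)F)[n:3]1`. The step drawn here, read from left to right, is a 1,3-dipolar cycloaddition of a nitrile sulfide to a nitrile. Partner A is `FC(F)(F)[C:8]#[N+:6][S-:2]`, which bears S2, N6 and C8, and partner B is `COC[C:1]#[N:3]`, which bears C1 and N3.

Which bonds have to form, and what sits beside them? The drawn product holds a five-membered ring. Two bonds have to form, C8-N3 and S2-C1. The trifluoromethyl group sits on C8 and the methoxymethyl group on C1.

How long are the new bonds at the top of the path? The optimised transition state has lengths of 2.11 Å for C8-N3 and 2.73 Å for S2-C1 at the transition state, with a single imaginary frequency of 293i cm-1. In the product, the same bonds stand at a C8-N3 distance of 1.37 Å at the product end of the path and an S2-C1 distance of 1.75 Å.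

How far have they come at that point? By bond order is meant the Wiberg bond order in the IAO basis, by charge the IAO charge, at B3LYP-D3(BJ)/def2-SVP. The transition state carries a bond order of 0.25 for C8-N3 at the transition state and a bond order of 0.20 for S2-C1. The two forming bonds have made 18% of their change in bond order on average, and the transition state is early.

Does one of the two new bonds run ahead of the other? Here, at the transition state, C8-N3 and S2-C1 are about equally far along. The path has a single stage.

What remains of the two drawn triple bonds, C8-N6 and N3-C1? The transition state keeps a bond order of 2.23 for C8-N6 at the transition state and a bond order of 2.65 for N3-C1.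

Which partner gives electrons as they meet? Among the frontier orbitals, the gap from the HOMO of partner B to the LUMO of partner A at B3LYP-D3(BJ)/def2-SVP, 6.3 eV, is smaller than the gap from the HOMO of partner A to the LUMO of partner B at B3LYP-D3(BJ)/def2-SVP, 7.0 eV. The transition state carries a net charge of 0.02 e on partner A at the transition state and a net charge of -0.02 e on partner B at the transition state.

What does it cost to bend each partner into shape? Unless something else is named, an energy here is a free energy (harmonic, 1 M) at B3LYP-D3(BJ)/def2-TZVP on geometries from B3LYP-D3(BJ)/def2-SVP in the gas phase, and a barrier is counted from the separated molecules. For the bending itself, the electronic distortion energy of partner B at B3LYP-D3(BJ)/def2-SVP in the gas phase, 4.0 kcal/mol, is smaller than that of partner A, 12.8 kcal/mol. Against that stands an electronic interaction energy of -16.2 kcal/mol between the two distorted partners at the transition state at B3LYP-D3(BJ)/def2-SVP in the gas phase.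

How high is the climb from the separated molecules? In the calculation, the barrier in free energy (harmonic, 1 M) above the separated molecules in the gas phase, always with the saddle point and the minima on both sides as optimised at B3LYP-D3(BJ)/def2-SVP, comes to 12.1 kcal/mol at B3LYP-D3(BJ)/def2-SVP, 15.4 kcal/mol at M06-2X/6-311+G(d,p), 14.7 kcal/mol at M06-2X/6-31G(d), 15.1 kcal/mol at ωB97M-V/def2-TZVP and 15.2 kcal/mol at B3LYP-D3(BJ)/def2-TZVP.

And where does the step end? It closes with a reaction energy of -44.0 kcal/mol in free energy (harmonic, 1 M) between the separate, relaxed molecules of the two sides at B3LYP-D3(BJ)/def2-TZVP//B3LYP-D3(BJ)/def2-SVP in the gas phase. This step's reaction energy is better taken from ωB97M-V/def2-TZVP, which on the same geometries gives -53.8 kcal/mol in free energy.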